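Notes to self, one pair of reactions. First reaction: `C[O:9][C:4](O)(O)[CH2:7][O:11]N>>C[O:9][CH2:7][C:4](O)(O)[O:11]N`. Second reaction: `C1[C@H]2O[C@H:2]2[C@H:3]1[OH:1]>>C([C@H]1O[CH2:2]1)[CH:3]=[O:1]`. Going from the electronic barrier to the free-energy barrier, what becomes of the gap between the swap of a methoxy and an aminooxy group across two neighbouring carbons and the hydrogen shift that opens a four-membered carbon ring?

Start with the first reaction and walk along its chain. A methyl group sits on O9, and O9 sits on C4. C4 also carries two hydroxyl groups and is bonded to the methylene carbon C7. C7 carries the aminooxy group, attached through O11, with the amino group on O11. Neither end of this reaction holds a ring as drawn.

Four bonds change, and all four sit on the two carbons. C4-O9 breaks and C7-O11 breaks; C4-O11 forms and C7-O9 forms. C4 and C7 stay bonded to each other throughout. Read off the product `C[O:9][CH2:7][C:4](O)(O)[O:11]N`, the two groups have traded carbons: the methoxy group now hangs on the methylene carbon C7, the aminooxy group on C4, next to the two hydroxyl groups. The amino nitrogen stays on O11 and the methyl carbon on O9, so each group travels whole. C4, O9, C7 and O11 are the reacting atoms, and at the transition state they form a ring of four atoms. The hydrogens stay out of all this: the ones on the methyl group, the hydroxyl groups, the methylene group and the amino group are where they were.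

The second reaction begins from a fused bicycle. A four-membered carbon ring runs through a methylene carbon, C3, C2 and one further carbon, and an epoxide oxygen bridges C2 and that further carbon. C3 bears a hydroxyl group, O1 with H1 on it. Here C3-C2 breaks, and the four-membered ring opens. O1-H1 breaks and C2-H1 forms, so H1 ends up on carbon. O1-C3 rises to a double bond, and C3 becomes an aldehyde carbon. The epoxide stays: in the product `[O:1]=[CH:3]C[C@@H]1[CH2:2]O1` its three-membered ring is intact, C2 sits in it with two hydrogens now, and the old ring methylene links the epoxide to the aldehyde group. O1, H1, C2 and C3 are the reacting atoms, and at the transition state they too form a ring of four atoms.

Set next to each other, the two drawings share that ring of four reacting atoms, and each product is an isomer of its reactant, with the same atoms in new connections. Apart from that they part ways. The first reaction holds an open chain from start to end, with three oxygens on one carbon at the start and again at the end, and it moves two heavy groups; its product has the same kinds of single bonds as its reactant. The second reaction starts with two rings and ends with one, moves a single hydrogen from oxygen to carbon, and ends with a carbon-oxygen double bond that stands nowhere in the first reaction. Its hydrogens sit on the ring carbons and on the hydroxyl oxygen, and one of them alone changes place.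

Laid side by side, in the second reaction a hydrogen is among the atoms whose bonds form or break, in the first reaction none is; both start from one molecule and end as one; the two are paired because their electronic barriers lie within 5.0 kcal/mol, their heavy atoms within three, they share no molecule and are not of one class.

All barriers here stand at ωB97M-V/def2-TZVP on geometries from B3LYP-D3(BJ)/def2-SVP in the gas phase; each barrier is counted from the minimum at the reactant end of the path. Temperature 298.15 K; zero-point and thermal terms from a frequency calculation at B3LYP-D3(BJ)/def2-SVP.

For the first reaction, in kcal/mol: 78.5 in electronic energy, 75.3 with zero-point energy, 75.6 as an enthalpy, 74.7 as a free energy (harmonic, 1 atm), 74.8 as a free energy (low modes after Grimme, 1 M).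

For the second reaction, in kcal/mol: 77.3 in electronic energy, 72.0 with zero-point energy, 72.2 as an enthalpy, 71.8 as a free energy (harmonic, 1 atm), 71.8 as a free energy (low modes after Grimme, 1 M).

A move of the standard state from 1 atm to 1 M changes neither free-energy barrier: one species goes in and one saddle point comes out in each reaction. Apart from the standard state, the last step moves the first reaction's barrier by +0.1 and the second's by 0.0 kcal/mol: the low modes' treatment after Grimme.

In electronic energy the first reaction's barrier is the higher by 1.2 kcal/mol, in free energy (low modes after Grimme, 1 M) by 3.0 kcal/mol: the gap has grown by 1.8 kcal/mol. Zero-point energy gives +2.1, the step to enthalpy +0.1, the step to free energy -0.5 and the last step +0.1 kcal/mol to the first reaction's barrier less the second's; a plus raises the first reaction's barrier against the second's. The largest of the four parts is that of zero-point energy; in 74 of every 100 pairs of this kind (a hydrogen at the changing bonds in one reaction alone; both from one molecule to one) chosen as this one is, computed alike, in which one step leads at all, the same step leads. With zero-point energy the second reaction's barrier changes by -5.3 and the first reaction's by -3.2 kcal/mol: the lower step is the second reaction's.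

In the second reaction as drawn, O1-H1 sits in the hydroxyl group on C3, the ring carbon bonded to C2. Counted off the drawings, the first reaction has nine bonds to hydrogen at its start and the second six. Above 2,500 cm-1 the first reaction has nine modes in the reactant and nine at the saddle point, the second six and five; in both the first count equals the number of bonds to hydrogen atoms; in the second reaction one bond to hydrogen breaks, O1-H1, and one such mode is missing at the saddle point; in the first reaction none breaks and none is missing. The modes above 2,500 cm-1 move the first reaction's barrier by -0.3 and the second's by -5.7 kcal/mol: the second reaction's part is the lower; all other modes together move the first's by -2.9 and the second's by +0.4 kcal/mol. In this pair, as in 79 of 100 of its kind, the lower zero-point step is that of the reaction with a hydrogen among the atoms whose bonds form or break; here every pair of the kind is counted, whichever step leads, and only the two zero-point steps are compared. The modes above 2,500 cm-1 are the stretches of the bonds to hydrogen; in the second reaction the hydrogen whose bond breaks has no such stretch at the saddle point, and that stretch's zero-point energy comes off the barrier; of the gap of 5.4 kcal/mol that the modes above 2,500 cm-1 put between the two zero-point steps, all other modes together close 3.3 kcal/mol again.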